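`COC[N:2]=[N+:6]=[N-:1].COC(=O)C[C:9]#[CH:8]>>COC[n:2]1[n:6][n:1][c:9](CC(=O)OC)[cH:8]1`

`N#CC[N:2]=[N+:6]=[N-:1].COC(=O)C[C:9]#[CH:8]>>COC(=O)C[c:9]1[n:1][n:6][n:2](CC#N)[cH:8]1`

The two reactions drawn here belong to one class: read from left to right, each is a 1,3-dipolar cycloaddition of an azide to an alkyne.

The single change between the two structures: the methoxymethyl member carries a methoxy oxygen on the methylene attached to N2, and the cyanomethyl member carries a cyano group on that methylene. Everything else in the drawings is shared. Azide partner in each: N2 holds the group, N6 is the middle nitrogen with the formal plus charge, N1 the end nitrogen with the formal minus charge. Alkyne partner, identical in both members: a terminal alkyne, with hydrogen on C8 and, on C9, a methylene leading to a methyl ester group. Two new bonds form in both members: N2-C8 and N1-C9. No atom leaves, and no bond is drawn as breaking. N6-N1 stays as a ring bond, drawn double in the azide; C8-C9 stays as a ring bond, drawn triple in the alkyne. Note on position: the varied group stands directly on N2, an atom that gets one of the new bonds, with the methylene between that nitrogen and the part that differs. Products: each has a five-membered ring of three nitrogens and two carbons, running N2, N6, N1, C9, C8. N2 keeps the varied group, C9 the ester arm, C8 its hydrogen.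

The barriers are given at B3LYP-D3(BJ)/def2-SVP, in the gas phase, all of them; each structure is optimised at B3LYP-D3(BJ)/def2-SVP, and the harmonic frequencies are computed on it at the same level; a gap is called only where it is larger than 1.0 kcal/mol; either member's barrier starts from the separated molecules; for the free energies every molecule counts as an ideal gas at 1 atm and 298.15 K; two freely moving molecules have become one body at the saddle point, which trades translation and rotation for vibration, and the free energy counts this trade where the electronic energy does not. The methoxymethyl member comes to a barrier of 11.8 kcal/mol in electronic energy, the cyanomethyl member to one of 13.4 kcal/mol; between the two lies a gap of 1.6 kcal/mol, the methoxymethyl member being the lower. The methoxymethyl member's barrier stands at 26.1 kcal/mol and the cyanomethyl member's at 25.2 kcal/mol in free energy; with 0.9 kcal/mol between the two, the barriers are too close to call. Between electronic energy and free energy the two barriers move by +14.3 kcal/mol (the methoxymethyl member) and +11.8 kcal/mol (the cyanomethyl member); the gap between the two, counted as the cyanomethyl member's barrier less the methoxymethyl member's, changes from +1.6 kcal/mol to -0.9 kcal/mol, by 2.5 kcal/mol. With 420 pairs of 327 reactions of this class counted, 12.5 kcal/mol is the median size of a barrier's move and 0.5 kcal/mol that of a gap's; eight of ten gaps move by 1.0 kcal/mol or less; the order that is called in electronic energy, in 226 pairs, stands in free energy in 165, is turned round in 3 and is too close to call in 58; the count takes in this pair too. As for a further pair of this class, carry the gap over from electronic energy to free energy unchanged and allow 1.0 kcal/mol, which covers eight cases of ten; a single barrier is another matter: its median move, 12.5 kcal/mol, is at least twice the gap's, 0.5 kcal/mol; none of these numbers says how accurate the harmonic treatment is. Worked on this pair: a move of 2.5 kcal/mol, beyond the allowance of 1.0 kcal/mol; the methoxymethyl member has the lower barrier in electronic energy; in free energy the two are too close to call.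

How often such an estimate holds was counted on some computed cases of the class; for further cases it may hold less often.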